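In `CC(C)(C)[C@@H:4]([CH:9]=[CH2:7])[O:3][C:5]#[N:8]>>CC(C)(C)/[CH:4]=[CH:9]\[CH2:7][N:8]=[C:5]=[O:3]`, the bond to make is N8-C7 and the bond to break is O3-C4. As drawn, from left to right, this step is a [3,3]-sigmatropic rearrangement of an allylic cyanate or thiocyanate to an isocyanate or isothiocyanate.

Start with the reactant, `[CH2:7]=[CH:9][C@@H:4]([O:3][C:5]#[N:8])C(C)(C)C`, a small open-chain molecule. C4 is its one stereocentre, and it carries four different things: a hydrogen, a tert-butyl group, the oxygen O3 and the alkene carbon C9. C9 bears one hydrogen and is double-bonded to C7, the methylene end of the alkene. O3 links C4 to C5, and C5 is the carbon of the cyano group, triple-bonded to the terminal nitrogen N8. Trace the two arms out from C4: one runs through O3 and C5 to N8, the other through C9 to C7. N8 and C7, the ends of those arms, are the two atoms that have to meet.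

Four other bonds change as drawn. C9-C7 drops to a single bond. C4-C9 rises to a double bond. C5-O3 rises to a double bond. N8-C5 goes from a triple bond to a double bond. At the transition state the reacting atoms form a ring of six atoms: C4, C9, C7, N8, C5 and O3. The tert-butyl group is a bystander in the drawing and stays on C4 from start to finish.

What is new in the product, `CC(C)(C)/[CH:4]=[CH:9]\[CH2:7][N:8]=[C:5]=[O:3]`, is the isocyanate group on the methylene carbon C7 and the alkene between C4 and C9. That alkene is drawn cis, with the tert-butyl group and C7 on the same side. C4 now bears one hydrogen and the tert-butyl group, and it is a stereocentre no longer.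

Electronic energies in the gas phase, barriers from the reactant at its lowest located minimum; both levels on geometries from B3LYP-D3(BJ)/def2-SVP. At B3LYP-D3(BJ)/def2-SVP this step's barrier is 17.6 kcal/mol, at ωB97M-V/def2-TZVP 22.8 kcal/mol: a move by +5.2 kcal/mol. Over 165 steps of the class, computed alike, that change has a median of +5.1 kcal/mol; its middle eight tenths run from +4.1 kcal/mol to +6.9 kcal/mol: this step lies inside that span. A next step of this class computed alike: its barrier at B3LYP-D3(BJ)/def2-SVP plus the class's median, give or take 1.8 kcal/mol, is what to expect at ωB97M-V/def2-TZVP: it held in eight of ten or more of these steps. Tried on this step: 22.7 kcal/mol expected, 22.8 kcal/mol found at ωB97M-V/def2-TZVP: off by 0.1 kcal/mol, inside the allowance.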